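Which bonds have to be made and broken in `O=C/[CH:1]=[CH:3]/[O:4][CH2:7][CH:8]=[CH2:2]>>O=C[C@H:1]([CH2:2][CH:8]=[CH2:7])[CH:3]=[O:4]`?

The step drawn here, read from left to right, is a Claisen-type [3,3]-sigmatropic rearrangement of an allyl vinyl or allyl aryl ether, sulfide or amine.

The new bond on the product side is C1-C2, between the carbon bearing the formyl group and a methylene end of the allyl group. The bond that is gone is O4-C7, which tied the oxygen to the other methylene end.

What is the reactant? It is an open chain. A formyl group and one hydrogen stand on C1, the double bond C1-C3 comes next, and C3 carries one hydrogen and the oxygen O4. The allyl group on O4 runs through C7 and C8 to the terminal methylene C2.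

What is the product? It is a dialdehyde: C1 bears two aldehyde groups, one hydrogen and the allyl group, now attached through C2. C3-O4 rises to a double bond, and C1-C3 drops to a single bond. In the allyl group, C8-C2 drops to a single bond, and C7-C8 rises to a double bond. C7 is now the terminal methylene.

Reaction energies are differences between the reactant and the product, each at its lowest located minimum; only the level of the energy changes: the geometries are those of B3LYP-D3(BJ)/def2-SVP; all energies are electronic energies in the gas phase. For this step the calculation gives a reaction energy of -8.8 kcal/mol at M06-2X/def2-TZVP and of -11.1 kcal/mol at ωB97M-V/def2-TZVP; the shift is -2.3 kcal/mol. In this class, with 2,197 steps counted, the shift has a median of -2.6 kcal/mol, eight of ten from -3.4 kcal/mol to -1.4 kcal/mol; this step, one of those counted, lies inside that span. Given a further step of the class, the class's rule gives its reaction energy at ωB97M-V/def2-TZVP as the one at M06-2X/def2-TZVP less 2.6 kcal/mol, give or take 1.2 kcal/mol, that span's farthest reach from its median; the margin tells how well the one level can stand in for the other in this class, not how accurate either is. For this step the rule yields -8.8 kcal/mol less 2.6 kcal/mol, that is -11.4 kcal/mol; at ωB97M-V/def2-TZVP the calculation gives -11.1 kcal/mol; 0.3 kcal/mol apart, inside the margin.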